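Bonds to make and break in `O=[N:8][NH:7][CH2:5][CH3:9]>>[NH:7]=[CH2:5].O=[N:8][CH3:9]`: which of C9-N8, C5-C9, N7-N8 and C5-N7 does what? The class of this step gathers steps that start from one molecule, drawn from a public data set and recomputed at one level, in each of which, as here, a carbon-nitrogen bond forms, a carbon-carbon bond breaks, a nitrogen-nitrogen bond breaks and a carbon-nitrogen single bond becomes a double bond. The class takes in which changing bonds share an atom and leaves out all else in a structure; in size the members go up to 9 non-hydrogen atoms.

Start from the drawing. The reactant is a single open chain of five non-hydrogen atoms. C9 is a methyl carbon with three hydrogens, bonded to C5. C5 is a methylene carbon with two hydrogens, bonded to C9 and N7. N7 bears one hydrogen and has N8 as its other neighbour. N8 bears a terminal oxygen through a double bond, and that oxygen ends the chain.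

Now the changes. C5-C9 breaks, and the methyl carbon C9 gets a new partner: C9-N8 forms. N7-N8 breaks as well, which parts the two nitrogens. C5-N7 rises to a double bond. At the saddle point the reacting atoms C5, C9, N8 and N7 make up a ring of four atoms. One molecule gives two: methanimine, with C5 as its methylene end and N7 as its nitrogen with one hydrogen, and nitrosomethane, whose N8 now bears the methyl group of C9.

B3LYP-D3(BJ)/def2-SVP, gas phase, for energies, geometries and harmonic frequencies alike; in this class one molecule passes through the saddle point, and both barriers count from the minimum at the reactant end of the path. The zero-point energy is the vibrational energy left at absolute zero; the saddle point's share less the starting point's is added to the electronic barrier. A correction of -3.6 kcal/mol leads from this step's barrier of 85.4 kcal/mol in electronic energy to 81.8 kcal/mol with zero-point energy. 55 steps counted for the class: a median correction of -3.0 kcal/mol, four in five between -3.9 kcal/mol and -1.9 kcal/mol; this step's correction lies inside that range. The rule to carry over: electronic barrier less 3.0 kcal/mol gives the barrier with zero-point energy, within 1.1 kcal/mol for at least four in five counted steps. For this step the median correction gives 82.4 kcal/mol, the computed barrier 81.8 kcal/mol: a gap of 0.6 kcal/mol, inside the margin.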